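`Cl[C:5]1=[CH:4][CH2:7][N:8]=[N:3][C@@H:9]1c1ccccc1>>Cl/[C:5]([CH:4]=[CH2:7])=[CH:9]/c1ccccc1.[N:8]#[N:3]`

`CC[C:5]1=[CH:4][CH2:7][N:8]=[N:3][C@@H:9]1c1ccccc1>>CC/[C:5]([CH:4]=[CH2:7])=[CH:9]/c1ccccc1.[N:8]#[N:3]`

Each of the two reactions drawn here, read from left to right, is a retro-Diels-Alder loss of dinitrogen from a 3,6-dihydropyridazine to a diene.

The chloro member and the ethyl member share one six-membered ring, which runs C5, C4, C7, N8, N3, C9 and joins C9 to C5. In each reactant the ring carries a C4-C5 double bond and an N3-N8 double bond, C7 is a methylene carbon, and C9 is a stereocentre bearing a phenyl group and one hydrogen. Two bonds break in each reaction, C7-N8 and C9-N3, and the ring opens at both. In the same step, N3-N8 rises to a triple bond, C7-C4 rises to a double bond, C5-C9 rises to a double bond, and C4-C5 drops to a single bond.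

The one group that differs stands on C5: a chlorine atom in the chloro member, an ethyl group in the ethyl member. Neither bond that breaks lies on C5, a carbon of the ring double bond that stands directly next to C9, where C9-N3 breaks. The products of each reaction are dinitrogen, made of N3 and N8, and an open-chain diene. Its carbons run C7, C4, C5, C9, with the varied group still on C5 and the phenyl group on C9.

The energies at both levels rest on the geometries optimised at B3LYP-D3(BJ)/def2-SVP; which barrier is the lower is said only for gaps over 1.0 kcal/mol; the zero of both barriers is the reactant at its lowest located minimum; the kind of energy and the medium stay the same throughout: electronic energy, in the gas phase.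

The barriers at M06-2X/def2-TZVP are 12.3 kcal/mol for the chloro member and 13.4 kcal/mol for the ethyl member: the two lie 1.1 kcal/mol apart, and the chloro member has the lower barrier.

The chloro member's barrier stands at 13.8 kcal/mol and the ethyl member's at 14.8 kcal/mol at ωB97M-V/def2-TZVP; the gap, 1.0 kcal/mol, is too close to call.

The chloro member's barrier moves by +1.5 kcal/mol from M06-2X/def2-TZVP to ωB97M-V/def2-TZVP, the ethyl member's by +1.4 kcal/mol; with its sign, as the ethyl member's barrier less the chloro member's, the gap reads +1.1 kcal/mol and then +1.0 kcal/mol: a move of 0.1 kcal/mol.

Over 315 counted pairs, made of 253 reactions of this class, the sizes of the moves have these medians: 1.1 kcal/mol for a barrier, 0.2 kcal/mol for a gap; for eight of ten gaps the move is 0.3 kcal/mol or less; among the 146 pairs with a called gap at M06-2X/def2-TZVP the order is the same at ωB97M-V/def2-TZVP for 133, the other way round for none and too close to call for 13; the count takes in this pair too.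

When a further pair of the class is taken up, what the gap is at M06-2X/def2-TZVP serves as the estimate at ωB97M-V/def2-TZVP, and eight of ten stay within 0.3 kcal/mol of that; against a gap's 0.2 kcal/mol, a barrier's own median move is 1.1 kcal/mol: twice as much or more; none of these numbers says how accurate either level is.

For this pair the gap's move is 0.1 kcal/mol: within the 0.3 kcal/mol that covers eight cases of ten; the chloro member has the lower barrier at M06-2X/def2-TZVP; at ωB97M-V/def2-TZVP the two are too close to call.

How often such an estimate holds was counted on some computed cases of the class; for further cases it may hold less often.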